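The forecaster saw the structures, the bonds that change, the level and the medium, and no number of the calculation. The step as drawn is `O=C1OCCc2c1cccc2/[CH:8]=[N:10]/c1ccc(F)cc1.O=[C:4]([C@@H]1CCC[N:2]1[C:3]1=[CH:9]CCCC1)[OH:5]>>O=C1OCCc2c1cccc2[C@H:8]([NH:10]c1ccc(F)cc1)[C@@H:9]1CCCC/[C:3]1=[N+:2]1/CCC[C@H]1[C:4](=O)[O-:5]`. The reaction is an addition of a proline enamine to an imine. The substrate carries a six-membered lactone ring fused to a benzene ring, and its imine nitrogen bears a fluorinated phenyl ring. The cyclohexanone proline enamine joins a five-membered proline ring to a six-membered carbon ring, and it keeps its acid proton on the proline carboxyl group. In the reactants C8 and N10 are doubly bonded, C3 and C9 are doubly bonded, and H5 is bonded to O5. In the product C8-C9 forms, N10-H5 forms and H5-O5 breaks. C3-C9 drops to a single bond, C8-N10 drops to a single bond, and N2-C3 rises to a double bond. The product has a formal positive charge on N2 and a formal negative charge on O5.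

The forecaster pictured one cyclic event in which C9 would attack C8 and O5 would hand H5 to N10. It reasoned that charge separation would be costly. It argued that moving the proton along with the carbon-carbon bond formation would neutralise that charge internally and should lessen the barrier. It judged that the enamine should be a strong nucleophile and that the imine should be a good acceptor. The forecaster assumed that the uncharged imine would become strongly electrophilic only once the proton had moved substantially, so it expected a fairly advanced C8-C9 bond at the transition state. It reasoned that N10 would be much more basic than O5 once electron density built up on N10. It expected H5-O5 to be clearly stretched, with the proton shared but leaning toward N10.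

The source of geometries and energies is the neural network potential OrbMol v2. The measure is electronic energy in the gas phase, the zero the complex of the two partners, save where noted.

How high does the saddle point stand? The calculation arrives at a barrier that comes to 14.2 kcal/mol; the blind forecast of 11.0 kcal/mol for the barrier lies 3.2 kcal/mol under the calculated value. For the step as a whole there is a reaction energy that comes to -5.0 kcal/mol between the minima at the two ends of the path. Only one starting conformer was followed.

Now the geometry, beginning with the carbon-carbon contact. The optimised structure of the saddle point has C8-C9 at 2.33 Å at the transition state. The forecast of 2.05 Å for C8-C9 is 0.28 Å shorter than the calculated value. The product shows C8-C9 at 1.58 Å at the product end of the path. GFN2-xTB supplied the Wiberg bond orders. Around the attacking carbon the computed values include C8-C9 with a bond order of 0.27 at the transition state, beside C3-C9 with a bond order of 1.39 and C8-N10 with a bond order of 1.40. The enamine nitrogen and the carboxyl group contribute N2-C3 with a bond order of 1.36 and O5-C4 with a bond order of 1.40.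

The proton comes next. On the nitrogen side the saddle point has N10-H5 at 1.06 Å at the transition state, and its bond order is N10-H5 with a bond order of 0.78. The product shows N10-H5 at 1.02 Å at the product end of the path. On the oxygen side the reactant has H5-O5 at 0.98 Å at the reactant end of the path. The computed saddle point carries H5-O5 with a bond order of 0.11 at the transition state, and its geometry has H5-O5 at 1.59 Å at the transition state. On this bond, the forecast of 1.30 Å for H5-O5 is 0.29 Å shorter than the calculated value. The potential was trained to reproduce ωB97M-V/def2-TZVPD results. The energy of the saddle point was lowered by three tenths of a kcal/mol, a correction fitted to DFT on steps of this kind.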